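What could the forecaster see, and what could it not? It had the drawn structures, the bonds that change, the level and the medium, and it had no number of the calculation. On the page stands this step: `CC(=O)[N-:2]/[N+:7](C)=[N:9]/C.C1C[CH:8]=[CH:3]O1>>CC(=O)[N:2]1[N:7](C)[N:9](C)[C@@H:3]2OCC[C@H:8]12`. The step drawn here, read from left to right, is a 1,3-dipolar cycloaddition of an azimine to an alkene. Partner A is `C/[N:9]=[N+:7](\C)[N-:2]C(C)=O`, which bears N2, N7 and N9, and partner B is `[CH:8]1=[CH:3]OCC1`, which bears C3 and C8.

The drawing alone settles a fair amount. N7 stands in the middle of the nitrogen chain, carries a methyl group and bears the formal positive charge. N2 carries the acetyl group and the formal negative charge, and N9 carries the other methyl group. In partner B, C3 is bonded to the ring oxygen, and C8 is its partner across the double bond. Two bonds form, N9-C3 and N2-C8, and the new ring runs through N2, N7, N9, C3 and C8. In the product, N9-N7 has dropped to a single bond, and so has C3-C8. What no drawing can tell is how high the step stands or what its saddle point looks like.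

The forecaster reasoned that the oxygen on C3 would make C8 the nucleophilic carbon. It reasoned that the same oxygen should let C3 tolerate positive charge. It thought the acetyl group would drain density from N2 and leave N9 comparatively electrophilic. The forecaster judged the electronic match of the two partners to be imperfect. It expected the two forming bonds to be moderately uneven at the transition state. It expected N2-C8 to be the shorter of them and N9-C3 the longer, since charge at C3 should find support from the oxygen. It reasoned that a mildly deactivated dipole and a weakly polarized alkene should set the height of the barrier. The forecaster concluded that both bonds would still be long and that the transition state would be early. It concluded with one figure for the barrier and one for each forming bond.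

What has to be known now is the energy, and the terms must be fixed before any figure means anything. Unless something else is named, barriers are counted from the complex of the two partners and given in free energy (low modes after Grimme, 1 atm), in the gas phase, at ωB97M-V/def2-TZVP//B3LYP-D3(BJ)/def2-SVP. Start from the two molecules apart, where the calculation has a barrier of 4.7 kcal/mol above the separated molecules, in electronic energy at B3LYP-D3(BJ)/def2-SVP in the gas phase. What is that climb made of? The 9.7 kcal/mol of electronic energy to distort partner A, the 8.5 kcal/mol of electronic energy to distort partner B and the electronic interaction energy of -13.5 kcal/mol between them add up to the barrier of 4.7 kcal/mol in electronic energy above the separated molecules at B3LYP-D3(BJ)/def2-SVP in the gas phase. Partner by partner, the electronic distortion energy of partner B at B3LYP-D3(BJ)/def2-SVP in the gas phase, 8.5 kcal/mol, is smaller than that of partner A, 9.7 kcal/mol.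

And the height of the step itself? The calculation gives a barrier of 23.5 kcal/mol above the complex of the two partners, in free energy (low modes after Grimme, 1 atm) at ωB97M-V/def2-TZVP//B3LYP-D3(BJ)/def2-SVP in the gas phase. The blind forecast of 19.5 kcal/mol for the barrier in free energy (low modes after Grimme, 1 atm) above the complex of the two partners at ωB97M-V/def2-TZVP//B3LYP-D3(BJ)/def2-SVP in the gas phase was 4.0 kcal/mol too low. The step as a whole comes out with a reaction energy that comes to -30.5 kcal/mol between the minima at the two ends of the path, in free energy (low modes after Grimme, 1 atm) at ωB97M-V/def2-TZVP//B3LYP-D3(BJ)/def2-SVP in the gas phase.

Does anything interrupt the way between the two ends? The path has a single stage.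

Where, then, do the forming bonds stand at the saddle point? The optimised structure has an N9-C3 distance of 2.10 Å at the transition state. The forecast of 2.35 Å for N9-C3 was 0.25 Å too long. Turning to the other new bond, the same structure has an N2-C8 distance of 2.18 Å. The forecast of 2.15 Å for N2-C8 was 0.03 Å too short, which counts as a hit. Set side by side, N9-C3 at the transition state, 2.10 Å, is shorter than N2-C8, 2.18 Å. The forecast that N2-C8 would be the shorter of the two does not hold. The path ends with an N9-C3 distance of 1.45 Å at the product end of the path and an N2-C8 distance of 1.47 Å.

Distances alone leave the electrons unaccounted for. Charges are IAO charges and bond orders are Wiberg bond orders in the IAO basis, at B3LYP-D3(BJ)/def2-SVP. Has charge passed between the molecules? Partner A has taken up 0.11 e of charge at the transition state, and partner B has given up 0.11 e of charge at the transition state. What of the bonds that were drawn double? The saddle point has N9-N7 with a bond order of 1.30 at the transition state and C3-C8 with a bond order of 1.42. The new bonds show N9-C3 with a bond order of 0.37 and N2-C8 with a bond order of 0.32. How far is that along the whole change? N9-C3 stands at 37% of its change in bond order, and N2-C8 stands at 33% of its change in bond order. The saddle point carries a synchronicity of 0.94 at the transition state. The two forming bonds have made 35% of their change in bond order on average at the transition state.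

One question remains, the place of the saddle point on the path. The blind forecast that the transition state would be early holds: the saddle point is early.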